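I start from the bonds I have to make in `Clc1ccccc1[N:4]=[N+:7]=[N-:2].C/[CH:8]=[CH:3]\C=O>>C[C@H:8]1[N:2]=[N:7][N:4](c2ccccc2Cl)[C@H:3]1C=O`: N4-C3 forms and N2-C8 forms. Two bonds form, and I see none that breaks outright. C3-C8 drops to a single bond. N4-N7 drops to a single bond too.

Now I place the groups. N4 carries the chlorophenyl ring. C3 carries the carbonyl group. C8 carries the methyl group. N7 sits between N4 and N2, so the azide joins the alkene through its two ends. The drawn product has a ring of five atoms: N4, N7, N2, C8 and C3.

As drawn, from left to right, this step is a 1,3-dipolar cycloaddition of an azide to an alkene.

I fix where the geometry comes from. The saddle point and the minima on both sides were optimised at B3LYP-D3(BJ)/def2-SVP, and every other level is a single point on those geometries. At the saddle point, the reacting atoms form a ring of five atoms, and the arrangement at the carbonyl group is s-trans.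

My questions are plain. How high is the climb to this saddle point? How far does its height differ from level to level? And how large is the energy of the whole step at each level?

Before any number, I settle one convention: unless the sentence names something else, read every energy as electronic energy at B3LYP-D3(BJ)/def2-SVP in the gas phase and every barrier as measured from the separated molecules.

I take the shifts one level at a time, and PBE0-D3(BJ)/def2-SVP comes up now. Set against B3LYP-D3(BJ)/def2-SVP, PBE0-D3(BJ)/def2-SVP//B3LYP-D3(BJ)/def2-SVP moves the barrier, counted from the separated molecules, by 0.1 kcal/mol: the two values count as about the same; both barriers are in electronic energy in the gas phase.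

The next level is ωB97X-D/6-311+G(d,p). Set against B3LYP-D3(BJ)/def2-SVP, ωB97X-D/6-311+G(d,p)//B3LYP-D3(BJ)/def2-SVP raises the barrier, counted from the separated molecules, by 3.9 kcal/mol; both barriers are in electronic energy in the gas phase.

With the shifts written down, I turn to the barriers themselves, in the same order of levels. Level after level on the same structures (the saddle point and the minima on both sides, from B3LYP-D3(BJ)/def2-SVP), the barrier in electronic energy above the separated molecules in the gas phase reads 11.4 kcal/mol at B3LYP-D3(BJ)/def2-SVP, 11.3 kcal/mol at PBE0-D3(BJ)/def2-SVP and 15.3 kcal/mol at ωB97X-D/6-311+G(d,p).

That leaves the two ends of the step, the ring product against the azide and the alkene. I begin with the level of the geometry, where the calculation finds a reaction energy that comes to -23.6 kcal/mol in electronic energy between the separate, relaxed molecules of the two sides at B3LYP-D3(BJ)/def2-SVP in the gas phase. I write down the next entry as a reaction energy that comes to -30.9 kcal/mol in electronic energy between the separate, relaxed molecules of the two sides at PBE0-D3(BJ)/def2-SVP//B3LYP-D3(BJ)/def2-SVP in the gas phase. My last entry is a reaction energy that comes to -28.5 kcal/mol in electronic energy between the separate, relaxed molecules of the two sides at ωB97X-D/6-311+G(d,p)//B3LYP-D3(BJ)/def2-SVP in the gas phase.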